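`C[Si](C)(C)O[C@H:9](C)/[CH:8]=[CH:6]\[CH:4]=[CH2:7]`

H9-C9 breaks and H9-C7 forms: that is the whole step as far as sigma bonds go. The hydrogen H9 leaves the carbon that carries the silyloxy group and a methyl group, and ends up on the terminal methylene carbon at the other end of the chain. Written out with labels: `C[Si](C)(C)O[C@H:9](C)/[CH:8]=[CH:6]\[CH:4]=[CH2:7]>>C[Si](C)(C)O/[C:9](C)=[CH:8]\[CH:6]=[CH:4]/[CH3:7]`.

Reading along the chain C9, C8, C6, C4, C7 in the reactant `[CH2:7]=[CH:4]/[CH:6]=[CH:8]\[C@@H:9](C)O[Si](C)(C)C`, the double bonds are C8-C6 and C4-C7. In the product `[CH3:7]/[CH:4]=[CH:6]\[CH:8]=[C:9](\C)O[Si](C)(C)C` the pattern has moved over by one position. C9-C8 rises to a double bond and C6-C4 rises to a double bond. C8-C6 drops to a single bond and C4-C7 drops to a single bond. C9 ends as the oxygen-bearing carbon of a silyl enol ether, and C7 ends as a methyl group.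

Questions to keep open for myself: how high is the barrier for this hydrogen shift, what is the reaction energy, and how does each number depend on the level chosen?

Convention before any number: barriers are counted from the reactant at its lowest located minimum; unless something else is named they are given in electronic energy, in the gas phase, at B3LYP-D3(BJ)/def2-SVP. All geometries, the saddle point and the minima on both sides, come from that level; the other levels are single points on them.

For the geometry's own level the calculation finds a barrier in electronic energy above the reactant at its lowest located minimum at B3LYP-D3(BJ)/def2-SVP in the gas phase that comes to 32.9 kcal/mol. Alongside it stands a reaction energy in electronic energy between the separate, relaxed molecules of the two sides at B3LYP-D3(BJ)/def2-SVP in the gas phase that comes to -8.8 kcal/mol.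

Next, the level of the same family name with the other basis set. Here I note a barrier in electronic energy above the reactant at its lowest located minimum at B3LYP/6-31G(d)//B3LYP-D3(BJ)/def2-SVP in the gas phase that comes to 38.0 kcal/mol. As for the shift, in electronic energy in the gas phase, the change from B3LYP-D3(BJ)/def2-SVP to B3LYP/6-31G(d)//B3LYP-D3(BJ)/def2-SVP raises the barrier, counted from the reactant at its lowest located minimum, by 5.1 kcal/mol. The step itself comes with a reaction energy in electronic energy between the separate, relaxed molecules of the two sides at B3LYP/6-31G(d)//B3LYP-D3(BJ)/def2-SVP in the gas phase that comes to -8.5 kcal/mol.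

Staying with that basis set, the next level has a barrier in electronic energy above the reactant at its lowest located minimum at M06-2X/6-31G(d)//B3LYP-D3(BJ)/def2-SVP in the gas phase that comes to 36.7 kcal/mol. Against the home level, in electronic energy in the gas phase, the change from B3LYP-D3(BJ)/def2-SVP to M06-2X/6-31G(d)//B3LYP-D3(BJ)/def2-SVP raises the barrier, counted from the reactant at its lowest located minimum, by 3.8 kcal/mol. Its single points yield a reaction energy in electronic energy between the separate, relaxed molecules of the two sides at M06-2X/6-31G(d)//B3LYP-D3(BJ)/def2-SVP in the gas phase that comes to -7.8 kcal/mol.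

Back to the basis set of the geometries, two levels remain. The single points of one lead to a barrier in electronic energy above the reactant at its lowest located minimum at PBE0-D3(BJ)/def2-SVP//B3LYP-D3(BJ)/def2-SVP in the gas phase that comes to 30.5 kcal/mol. In electronic energy in the gas phase, the change from B3LYP-D3(BJ)/def2-SVP to PBE0-D3(BJ)/def2-SVP//B3LYP-D3(BJ)/def2-SVP lowers the barrier, counted from the reactant at its lowest located minimum, by 2.4 kcal/mol. With it goes a reaction energy in electronic energy between the separate, relaxed molecules of the two sides at PBE0-D3(BJ)/def2-SVP//B3LYP-D3(BJ)/def2-SVP in the gas phase that comes to -9.9 kcal/mol.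

The other one returns a barrier in electronic energy above the reactant at its lowest located minimum at ωB97X-D/def2-SVP//B3LYP-D3(BJ)/def2-SVP in the gas phase that comes to 34.6 kcal/mol. In electronic energy in the gas phase, the change from B3LYP-D3(BJ)/def2-SVP to ωB97X-D/def2-SVP//B3LYP-D3(BJ)/def2-SVP raises the barrier, counted from the reactant at its lowest located minimum, by 1.7 kcal/mol. To close the set, this level has a reaction energy in electronic energy between the separate, relaxed molecules of the two sides at ωB97X-D/def2-SVP//B3LYP-D3(BJ)/def2-SVP in the gas phase that comes to -8.9 kcal/mol.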